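Question: which bonds change in `CS[C:9](=[S:8])[O:5][CH2:1][C@H:3](C)c1ccccc1>>CS[C:9]([SH:8])=[O:5].C[C:3](c1ccccc1)=[CH2:1]`, and what does each reacting atom carry on either side of the arrow?

The bonds change in a ring of six reacting atoms at the saddle point: H3, C3, C1, O5, C9 and S8, in that order, with H3 between C3 and S8. As drawn, from left to right, this step is a Chugaev elimination.

The reactant `CS[C:9](=[S:8])[O:5][CH2:1][C@H:3](C)c1ccccc1` is a xanthate ester, drawn as one neutral molecule. Its carbon C9 carries three atoms: the thione sulfur S8, bound by a double bond; O5, bound by a single bond; and the sulfur of a methylsulfanyl group, also bound by a single bond. The molecule thus holds two sulfur atoms, and they differ as drawn. S8 is bound to C9 alone, whereas the other sulfur also carries a methyl group and stands outside the reacting atoms. O5 links C9 to the methylene carbon C1. C1 is bound to C3, a stereocentre drawn with one configuration. C3 carries H3, a methyl group and a phenyl group, whose ring of six carbons is bound directly to C3.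

Two bonds break, H3-C3 and C1-O5, and one forms, H3-S8. The one molecule thereby becomes two neutral products. In `CS[C:9](=[O:5])[SH:8]`, O5-C9 rises to a double bond and C9-S8 drops to a single bond; S8 now bears the former H3, and C9 keeps its methylsulfanyl group. In `[CH2:1]=[C:3](C)c1ccccc1`, C3-C1 rises to a double bond. C3 now bears the methyl and phenyl groups and is no longer a stereocentre, and C1 is a methylene end with its two hydrogens.

B3LYP-D3(BJ)/def2-SVP for energies, geometries and harmonic frequencies alike, an ideal gas at 298.15 K and 1 atm; in this class one molecule passes through the saddle point, and barriers count from the reactant at its lowest located minimum. From electronic to Gibbs free energy a barrier adds three changes: zero-point energy, thermal enthalpy, and entropy times minus the temperature. 37.9 kcal/mol in electronic energy, 33.9 kcal/mol in free energy: a correction of -4.0 kcal/mol. In the 109 reactions counted for this class the median correction is -4.8 kcal/mol, four in five from -5.9 kcal/mol to -3.2 kcal/mol; here it lies inside that range. What to try on a further reaction of the class: take off 4.8 kcal/mol, allow a margin of 1.6 kcal/mol; at least four cases in five stayed inside that. For this reaction the median correction gives 33.1 kcal/mol, the computed barrier 33.9 kcal/mol: a gap of 0.8 kcal/mol, inside the margin.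

How often such an estimate holds was counted on some computed cases of the class; for further cases it may hold less often.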